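`C[Si](C)(C)[C:3]1=[CH:8][CH:6]=[CH:5][C:1](C)(C)[S:2]1`

The reactant is a six-membered ring of five carbons and one sulfur, in which S2 is bonded to two different carbons: C1 is saturated and bears two methyl groups, and C3 is an alkene carbon bearing a trimethylsilyl group, as drawn in `C[Si](C)(C)[C:3]1=[CH:8][CH:6]=[CH:5][C:1](C)(C)[S:2]1>>C[Si](C)(C)[C:3](/[CH:8]=[CH:6]\[CH:5]=[C:1](C)C)=[S:2]`. As drawn, from left to right, this step is a six-electron ring opening of a 2H-thiopyran, in which the bond from sulfur to the saturated ring carbon breaks, to an open-chain thiocarbonyl compound with a cis middle double bond. The ring of the reactant holds two double bonds, C3-C8 and C5-C6, linked by the single bond C6-C8, and C5, C6 and C8 each bear one hydrogen. S2-C1 breaks, which opens the ring between the sulfur and the carbon with the two methyl groups. In the open-chain product S2-C3 rises to a double bond, C3-C8 drops to a single bond, C6-C8 rises to a double bond, C5-C6 drops to a single bond, and C1-C5 rises to a double bond. S2 is now a terminal sulfur on C3, which also bears the trimethylsilyl group, and C1 is an alkene carbon at the far end of the chain, bearing its two methyl groups. Counted from the reactant at its lowest located minimum: electronic energies, gas phase, geometries from B3LYP-D3(BJ)/def2-SVP throughout. 30.8 kcal/mol at M06-2X/def2-TZVP, 32.2 kcal/mol at ωB97M-V/def2-TZVP: this step's barrier moves by +1.4 kcal/mol between the two. Computed alike, 290 steps of its class show a median move of +1.2 kcal/mol; eight of ten of those steps lie between +0.8 kcal/mol and +1.4 kcal/mol: this step lies at the upper edge of that span. The class's median added to the barrier at M06-2X/def2-TZVP estimates the barrier at ωB97M-V/def2-TZVP for a next step computed alike, 0.4 kcal/mol being the allowance: among the steps counted the allowance covered eight of ten or more. With nothing added this step's barriers at M06-2X/def2-TZVP and at ωB97M-V/def2-TZVP lie 1.4 kcal/mol apart; the class's median added gives a sum of 32.0 kcal/mol, 0.2 kcal/mol away: within the allowance. This step belongs to the 290 steps counted.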